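`C[CH:9]=[O:6].C/[CH:5]=[CH:1]\N`

Which bonds have to be made and broken at C9, O6, C1 and C5 in `C[CH:9]=[O:6].C/[CH:5]=[CH:1]\N>>C[C@H:9]1[O:6][C@@H:1](N)[C@H:5]1C`?

In this step a carbon-carbon bond forms, a carbon-oxygen bond forms, a carbon-carbon double bond becomes a single bond and a carbon-oxygen double bond becomes a single bond; the steps of its class, steps that start from two molecules, taken from a public data set and computed anew, all share this pattern of bonds between the same elements. In the steps of one class the same bonds change and the same ones share an atom; the members have at most 10 non-hydrogen atoms.

Start with the two new bonds, C9-C5 and O6-C1, and take the partners one at a time. One molecule, `C[CH:9]=[O:6]`, is acetaldehyde: C9 carries a methyl group and a hydrogen, and its double bond runs to O6. The other, `C/[CH:5]=[CH:1]\N`, is an enamine with three carbons: C1 carries the amino group and a hydrogen, C5 carries a methyl group and a hydrogen, and as drawn the amino and methyl groups stand on the same side of the C1-C5 double bond. Now look at which ends meet. The carbonyl carbon C9 bonds to C5, the alkene carbon that has no nitrogen on it, and the carbonyl oxygen O6 bonds to C1, the carbon that holds the nitrogen. C1-C5 drops to a single bond, and C9-O6 drops to a single bond. At the saddle point the reacting atoms form a ring of four atoms. The product is an oxetane, a four-membered ring of one oxygen and three carbons, in which C1 bears the amino group and O6, while C5 and C9 each bear a methyl group.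

The geometries come from B3LYP-D3(BJ)/def2-SVP; the barriers, electronic energies in the gas phase, count from the separated molecules. At B3LYP-D3(BJ)/def2-SVP this step's barrier is 31.4 kcal/mol, at ωB97M-V/def2-TZVP 30.9 kcal/mol: a move by -0.5 kcal/mol. Eight of ten of the 193 steps of its class computed alike show a move between -0.5 kcal/mol and +3.1 kcal/mol, with a median of +1.0 kcal/mol: this step lies at the lower edge of that span. The class's median move, +1.0 kcal/mol, is smaller than the allowance, so it is the allowance that counts; the barrier at ωB97M-V/def2-TZVP of a next step computed alike is estimated by its barrier at B3LYP-D3(BJ)/def2-SVP with the class's median added, give or take 2.1 kcal/mol: of the steps counted, eight of ten or more bear that out. Taken as it is, this step's barrier at B3LYP-D3(BJ)/def2-SVP misses the one at ωB97M-V/def2-TZVP by 0.5 kcal/mol; with the median added it reads 32.4 kcal/mol and misses by 1.5 kcal/mol: within the allowance; here the barrier at B3LYP-D3(BJ)/def2-SVP taken as it is lies nearer than the sum. The 193 steps counted include this step.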